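Where is the hydrogen when this step crosses its transition state?

I start with the drawing: `C[Se:4]C1OCCO1.CC(C)[C:8](=[O:1])[O:7][OH:2]>>C[Se@@:4](C1OCCO1)=[O:2].CC(C)[C:8]([OH:1])=[O:7]`. The step drawn here, read from left to right, is an oxidation of a selenide to the selenoxide by a peracid. Partner A is `C[Se:4]C1OCCO1`, which bears Se4, and partner B is `CC(C)[C:8](=[O:1])[O:7][OH:2]`, which bears O1, O2, H2, O7 and C8.

I read partner A. Selenium is bonded to a methyl group and to a ring carbon. That ring has five atoms, two of them oxygen. Now partner B. An isopropyl group stands on C8. C8 is double-bonded to O1 and joined through O7 to O2, which bears H2.

Next I compare the two sides of the arrow. Two bonds form, Se4-O2 and H2-O1. Two bonds break, O2-H2 and O2-O7. O7-C8 rises to a double bond, and C8-O1 drops to a single bond. H2 has to cross from O2 to O1 within partner B.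

That leaves me three questions. Does H2 travel while the bond to selenium forms? How far has each bond come at the saddle point? Which partner gives electrons?

I take the geometry now. The optimised saddle point, with a single imaginary frequency of 283i cm-1, has 2.44 Å for Se4-O2 and 1.82 Å for H2-O1 and 0.99 Å for O2-H2 and 1.71 Å for O2-O7 at the transition state. For the hydrogen I set beside this O2-H2 measuring 1.00 Å at the reactant end of the path.

Now I count progress. The bond orders are of Wiberg's kind, in the IAO basis and the charges are IAO charges, at B3LYP-D3(BJ)/def2-SVP. O2-O7 stands at 35% of its change in bond order at the transition state, and Se4-O2 stands at 25% of its change in bond order. H2-O1 stands at 13% of its change in bond order, and O2-H2 stands at -3% of its change in bond order. As for the sequence, along the path O2-O7 changes before O2-H2, and along the path Se4-O2 changes before O2-H2. Along the path H2-O1 and O2-H2 change together. That settles my opening question. The four forming and breaking bonds have made 17% of their change in bond order on average at the transition state, and this is an early transition state. The path runs in one stage.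

On to the electrons. I look at selenium and find Se4 with a charge of 0.08 e at the reactant end of the path, then Se4 with a charge of 0.24 e at the transition state. In the calculation, partner A has given up 0.31 e of charge at the transition state. The frontier orbitals speak to the same question: the gap from the HOMO of partner B to the LUMO of partner A at B3LYP-D3(BJ)/def2-SVP, 8.1 eV, is larger than the gap from the HOMO of partner A to the LUMO of partner B at B3LYP-D3(BJ)/def2-SVP, 5.4 eV.

Energies come last. Unless something else is named, barriers are counted from the complex of the two partners and given in free energy (harmonic, 1 M), in the gas phase, at ωB97M-V/def2-TZVP//B3LYP-D3(BJ)/def2-SVP. What does it cost to bend each partner into shape? Here, the electronic distortion energy of partner A at B3LYP-D3(BJ)/def2-SVP in the gas phase, 1.4 kcal/mol, is smaller than that of partner B, 14.6 kcal/mol. Against that stands an electronic interaction energy of -18.3 kcal/mol between the two distorted partners at the transition state at B3LYP-D3(BJ)/def2-SVP in the gas phase.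

How high is the step? The calculation gives a 17.4 kcal/mol barrier in free energy (harmonic, 1 M) above the complex of the two partners at ωB97M-V/def2-TZVP//B3LYP-D3(BJ)/def2-SVP in the gas phase. Where does it end? The step closes with a reaction energy of -37.5 kcal/mol in free energy (harmonic, 1 M) between the minima at the two ends of the path at ωB97M-V/def2-TZVP//B3LYP-D3(BJ)/def2-SVP in the gas phase.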